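Exam question: in the step `C#[CH:3].C=[CH:7][N:5](C)C>>C#[C:3][N:5](C)C.C=[CH2:7]`, how high is the barrier, how long are the changing bonds at the transition state, and what kind of transition state is it?

On seeing the structures, the forecaster pictured a four-center exchange that swaps two sigma bonds at once. Partner A is `C#[CH:3]`, which bears C3 and H3, and partner B is `C=[CH:7][N:5](C)C`, which bears N5 and C7. The drawing fixes what must change. C3-H3 breaks and C7-H3 forms, so H3 moves from C3 to C7. N5-C7 breaks and N5-C3 forms, so N5 moves from C7 to C3. The reacting atoms C3, H3, C7 and N5 form a ring of four atoms at the transition state.

The forecaster reasoned that an exchange of a carbon-hydrogen bond with a carbon-nitrogen bond through a four-membered cycle should be intrinsically costly. It reasoned that the orbitals could overlap only poorly in a roughly square arrangement. It argued as well that H3 would have to bridge two carbons and that N5 would have to bridge the same two. The forecaster expected scant relief from the substituents. It thought that the dimethylamino group would donate into the alkene and give N5-C7 partial double-bond character. That bond should then resist stretching. C3-H3 should likewise be short and strong. At the transition state H3 should stand close to the middle between the two carbons, and N5-C7 should be stretched. The forecaster concluded that the transition state would be central.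

Turning to the calculation, what follows is electronic energy at ωB97M-V/def2-TZVP on geometries from B3LYP-D3(BJ)/def2-SVP in the gas phase wherever nothing else is named, with each barrier counted from the separated molecules. The energies come first, starting with the balance of the whole step. The step as drawn carries a reaction energy of 4.5 kcal/mol in electronic energy between the separate, relaxed molecules of the two sides at ωB97M-V/def2-TZVP//B3LYP-D3(BJ)/def2-SVP in the gas phase. How much does reaching the ring of four atoms cost each partner, and how much does their contact give back? The 74.2 kcal/mol of electronic energy to distort partner A, the 32.7 kcal/mol of electronic energy to distort partner B and the electronic interaction energy of -23.0 kcal/mol between them add up to the barrier of 83.9 kcal/mol in electronic energy above the separated molecules at B3LYP-D3(BJ)/def2-SVP in the gas phase. The height asked about in the question comes out as a barrier of 91.6 kcal/mol in electronic energy above the separated molecules at ωB97M-V/def2-TZVP//B3LYP-D3(BJ)/def2-SVP in the gas phase. The blind forecast of 68.0 kcal/mol for the barrier in electronic energy above the separated molecules at ωB97M-V/def2-TZVP//B3LYP-D3(BJ)/def2-SVP in the gas phase was 23.6 kcal/mol too low.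

The structure at the saddle point now answers the question on distances, one bond at a time. Beside C7-H3 measuring 1.09 Å at the product end of the path, the optimised structure has C7-H3 measuring 1.35 Å at the transition state. The forecast of 1.45 Å for C7-H3 was 0.10 Å too long, which counts as a hit. On the nitrogen side, the path starts from N5-C7 measuring 1.37 Å at the reactant end of the path and stands at N5-C7 measuring 1.55 Å at the transition state. The forecast of 1.98 Å for N5-C7 was 0.43 Å too long. The two remaining bonds meet at C3. Around that atom the same structure has N5-C3 measuring 1.48 Å, and the path ends with N5-C3 measuring 1.34 Å at the product end of the path. The old bond to H3 opens the path with C3-H3 measuring 1.08 Å at the reactant end of the path and comes to C3-H3 measuring 1.62 Å at the transition state.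

What kind of transition state is this? The answer needs the electrons as well as the distances. The charges are IAO charges and the bond orders are of Wiberg's kind, in the IAO basis, at B3LYP-D3(BJ)/def2-SVP. Between the molecules, the gap from the HOMO of partner A to the LUMO of partner B at B3LYP-D3(BJ)/def2-SVP, 9.0 eV, is larger than the gap from the HOMO of partner B to the LUMO of partner A at B3LYP-D3(BJ)/def2-SVP, 6.2 eV. In the charge balance, partner B has given up 0.22 e of charge at the transition state. Bond by bond, the bond order of C7-H3 at the transition state, 0.53, is smaller than that of N5-C3, 0.90. On the breaking side, the bond order of N5-C7 at the transition state, 0.82, is larger than that of C3-H3, 0.27. Set against the whole change each bond undergoes, N5-C3 stands at 75% of its change in bond order at the transition state, and C3-H3 stands at 70% of its change in bond order. For the two bonds at C7, C7-H3 stands at 55% of its change in bond order, and N5-C7 stands at 31% of its change in bond order. At the transition state, N5-C7 is less advanced than N5-C3. The course of the path adds the sequence: along the path N5-C3 changes before N5-C7, and along the path C3-H3 and C7-H3 change together. The path runs in two stages through a single transition state, with no minimum between them. On average the four forming and breaking bonds stand at 58% of their change in bond order at the transition state, alongside a synchronicity of 0.83 at the transition state. The blind forecast that the transition state would be central holds: this is a central transition state.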